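`Clc1ccc([N:9]=[N+:6]=[N-:1])cc1.COC[CH:8]=[CH2:4]`

A para-chlorophenyl group sits on N9 and a methoxymethyl group on C8 in the reaction as drawn, `Clc1ccc([N:9]=[N+:6]=[N-:1])cc1.COC[CH:8]=[CH2:4]>>COC[C@@H:8]1[N:1]=[N:6][N:9](c2ccc(Cl)cc2)[CH2:4]1`. The step drawn here, read from left to right, is a 1,3-dipolar cycloaddition of an azide to an alkene. The azide is a chain of three nitrogens, N9, N6 and N1. N9 carries the aryl ring, whose chlorine stands para to it; N6, in the middle, bears a formal positive charge and N1, at the end, a formal negative charge, and neither N6 nor N1 carries a substituent. The alkene partner, allyl methyl ether, has its double bond between C4 and C8. C4 is a terminal methylene end with two hydrogens. C8 bears one hydrogen and the methylene carbon of the methoxymethyl group. The ether oxygen stands one carbon away from C8 and carries a methyl group. Two bonds form: N9-C4 joins the aryl-bearing nitrogen to the methylene end, and N1-C8 joins the terminal nitrogen to the substituted alkene carbon. N9-N6 drops to a single bond, and C4-C8 drops to a single bond. At the saddle point the reacting atoms make up a ring of five atoms. The product has a new five-membered ring of N9, N6, N1, C8 and C4, closed by the two new bonds, with a double bond drawn between N1 and N6 and no formal charges. N9 now bonds to the aryl ring, N6 and C4; C4 is a ring methylene; and C8, carrying the methoxymethyl group outside the ring, is drawn as a stereocentre of defined configuration. Geometries from B3LYP-D3(BJ)/def2-SVP; on them electronic energies in the gas phase, barriers from the separated molecules. Between B3LYP-D3(BJ)/def2-SVP and ωB97M-V/def2-TZVP this step's barrier moves by +6.0 kcal/mol: from 13.9 kcal/mol to 19.9 kcal/mol. Of its class 443 steps are computed alike: for them that move has a median of +6.3 kcal/mol, and eight of ten lie between +5.4 kcal/mol and +7.2 kcal/mol: this step lies inside that span. A next step of this class computed alike: its barrier at B3LYP-D3(BJ)/def2-SVP plus the class's median, give or take 0.9 kcal/mol, is what to expect at ωB97M-V/def2-TZVP: it held in eight of ten or more of these steps. Tried on this step: 20.2 kcal/mol expected, 19.9 kcal/mol found at ωB97M-V/def2-TZVP: off by 0.3 kcal/mol, inside the allowance.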